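How far apart are the barriers of this step in two kinds of calculation on one set of geometries, and what allowance does its class give for a next step? In `O=[C:9]1[CH2:6]/[C:1](=C\Cc2ccccc2)[O:2]1>>O=[C:9]=[O:2].C(Cc1ccccc1)=[C:1]=[CH2:6]`, C9 carries a carbonyl oxygen, C6 is a methylene carbon, and C1 bears an exocyclic double bond to a carbon with one hydrogen and a benzyl group; the four-membered ring runs C9, C6, C1, O2. As drawn, from left to right, this step is a loss of carbon dioxide from a 4-alkylidene beta-lactone to an allene. Two ring bonds break, C6-C9 and O2-C1, which stand opposite each other in the ring. C9-O2 rises to a double bond, and C9 leaves with both its oxygens as carbon dioxide, `O=C=O`. C6-C1 rises to a double bond, and C1 now bears two double bonds, one to the methylene end C6 and one to the carbon with the benzyl group, in the allene `C=C=CCc1ccccc1`. Both barriers are electronic energies in the gas phase, counted from the reactant at its lowest located minimum, on geometries from B3LYP-D3(BJ)/def2-SVP. At B3LYP/def2-SVP this step's barrier is 47.9 kcal/mol, at B3LYP-D3(BJ)/def2-SVP 47.5 kcal/mol: a move by -0.4 kcal/mol. Among the 60 steps of its class computed alike the median move is -0.8 kcal/mol; between -1.4 kcal/mol and -0.4 kcal/mol lie eight of ten: this step lies at the upper edge of that span. For a next step computed alike expect the barrier at B3LYP-D3(BJ)/def2-SVP within 0.6 kcal/mol of its barrier at B3LYP/def2-SVP plus the class's median: eight of ten or more of the counted steps lay inside. This step's own barriers, 47.9 kcal/mol at B3LYP/def2-SVP and 47.5 kcal/mol at B3LYP-D3(BJ)/def2-SVP, differ by 0.4 kcal/mol; once the median is added the distance is 0.4 kcal/mol (the sum: 47.1 kcal/mol): within the allowance. This step belongs to the 60 steps counted.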